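I see two alkynes that differ in one group, so what does that group do to the addition of dichlorocarbene?

Look first at the drawing: `[Cl:6][C:5][Cl:9].CC(C)CC(C)(C)[C:7]#[CH:4]>>CC(C)CC(C)(C)[C:7]1=[CH:4][C@@:5]1([Cl:6])[Cl:9]`. The carbene carbon C5 carries Cl6 and Cl9, and the triple bond joins C4 to C7. C4 is the terminal end of the alkyne. C7 carries a quaternary carbon with two methyl groups and the isobutyl group. The alkyne of the other member, `[CH:4]#[C:7]C(C)(C)C(F)(F)F`, has a trifluoromethyl group in place of the isobutyl group. Either group stands one carbon removed from C7, on no atom that gains a bond. The bonds C5-C4 and C5-C7 form in both members.

From the structures alone one would expect the carbene to be electrophilic, drawing electron density out of the triple bond into its empty orbital. The forecaster reasoned that anything lowering the density of the triple bond should raise the barrier. An isobutyl group should leave the alkyne a reasonably good donor. A trifluoromethyl group should pull density away from C7 and the triple bond, making the alkyne a poorer donor. It reasoned that the one saturated carbon between should temper the effect. The forecaster expected the isobutyl member to have the lower barrier.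

For the energies, barriers are counted from the separated molecules; unless something else is named they are given in electronic energy, in the gas phase, at ωB97M-V/def2-TZVP//B3LYP-D3(BJ)/def2-SVP. The blind forecast that the isobutyl member would have the lower barrier holds: the barrier in electronic energy above the separated molecules at ωB97M-V/def2-TZVP//B3LYP-D3(BJ)/def2-SVP in the gas phase for the trifluoromethyl member, 3.1 kcal/mol, is higher than that for the isobutyl member, 1.6 kcal/mol. On the size of the gap, the blind forecast of 1.5 kcal/mol for the gap by which the isobutyl member would lie below the other, both barriers taken in electronic energy above the separated molecules at ωB97M-V/def2-TZVP//B3LYP-D3(BJ)/def2-SVP in the gas phase, came out exactly right, which counts as a hit. Member against member, the barrier in electronic energy above the separated molecules at ωB97M-V/def2-TZVP//B3LYP-D3(BJ)/def2-SVP in the gas phase of the isobutyl member lies 1.5 kcal/mol below that of the trifluoromethyl member.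

Now let us look inside the transition states. For these, by bond order is meant the Wiberg bond order in the IAO basis, by charge the IAO charge, at B3LYP-D3(BJ)/def2-SVP. The changed group stands one carbon from C7. The bond to ask about now is C5-C7, and then its partner C5-C4. The two members are about the same in the share of its change in bond order that C5-C4 has made, the share of its change in bond order that C5-C7 has made and the charge on C5, all at the transition state. Within the isobutyl member, at the transition state of the isobutyl member, C5-C7 and C5-C4 are about equally far along. The transition state is early in both members.

Next come the two alkyne carbons. At the terminal end, the charge on C4 at the transition state of the trifluoromethyl member, -0.17 e, is more positive than that at the transition state of the isobutyl member, -0.20 e. The isobutyl member has a charge of 0.05 e on C7 at the transition state of the isobutyl member, and the trifluoromethyl member has a charge of 0.03 e on C7 at the transition state of the trifluoromethyl member.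

At the end of the step, the reaction energy in electronic energy between the separate, relaxed molecules of the two sides at ωB97M-V/def2-TZVP//B3LYP-D3(BJ)/def2-SVP in the gas phase for the trifluoromethyl member, -68.4 kcal/mol, and that for the isobutyl member, -69.0 kcal/mol, are about the same. For a second look at the two barriers, the barrier in electronic energy above the separated molecules at B3LYP-D3(BJ)/def2-SVP in the gas phase for the trifluoromethyl member, -1.9 kcal/mol, is higher than that for the isobutyl member, -3.7 kcal/mol.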